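`[CH:1]#[N+:2][O-:8].CCS(=O)(=O)[C:3]#[N:4]>>CCS(=O)(=O)[c:3]1[o:8][n:2][cH:1][n:4]1`

`C=C[C:1]#[N+:2][O-:8].CCS(=O)(=O)[C:3]#[N:4]>>C=C[c:1]1[n:2][o:8][c:3](S(=O)(=O)CC)[n:4]1`

Read from left to right, both reactions drawn here are of one class: each is a 1,3-dipolar cycloaddition of a nitrile oxide to a cyano group.

The hydrogen member and the vinyl member share one cyano partner and one set of bond changes. In that partner, the sulfur of an ethylsulfonyl group carries the cyano group, with C3 bonded to the sulfur and triple-bonded to N4. The other reactant in each case is a nitrile oxide, a chain of C1, N2 and O8, with C1 triple-bonded to N2, a positive formal charge on N2 and a negative formal charge on O8. Two bonds form: C1-N4 joins the nitrile oxide carbon to the cyano nitrogen, and O8-C3 joins the nitrile oxide oxygen to the cyano carbon. C1-N2 and N4-C3, triple bonds in the reactants, stay in place as bonds of the new ring. The one group that is changed sits on C1, an atom that gains a bond: the hydrogen member has a hydrogen atom there, and the vinyl member has a vinyl group. Each product is a neutral five-membered oxadiazole ring, running O8, N2, C1, N4, C3 and back to O8. The ethylsulfonyl group stands on C3, and C1 keeps its hydrogen atom or its vinyl group, whose carbon-carbon double bond is drawn alike on both sides.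

One set of geometries, from B3LYP-D3(BJ)/def2-SVP, serves both levels; all barriers here are electronic energies in the gas phase; gaps of 1.0 kcal/mol or less are left uncalled; for either member a barrier is the height above the separated molecules.

The barriers at B3LYP-D3(BJ)/def2-SVP are 7.5 kcal/mol for the hydrogen member and 3.6 kcal/mol for the vinyl member; the vinyl member's is the lower by 3.9 kcal/mol.

At ωB97M-V/def2-TZVP one finds a barrier of 12.1 kcal/mol for the hydrogen member and of 8.2 kcal/mol for the vinyl member; between the two lies a gap of 3.9 kcal/mol, the vinyl member being the lower.

Set against B3LYP-D3(BJ)/def2-SVP, ωB97M-V/def2-TZVP moves the hydrogen member's barrier by +4.6 kcal/mol and the vinyl member's by +4.6 kcal/mol; the gap, the vinyl member's barrier less the hydrogen member's, stays at -3.9 kcal/mol: unchanged to the tenth.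

Among 60 counted pairs that 45 reactions of the class form, the same change of level moves a barrier by 3.9 kcal/mol in the median and a pair's gap by 0.3 kcal/mol, sizes without sign; eight of ten gaps move by 0.6 kcal/mol or less; counted over the 44 pairs whose gap is called at B3LYP-D3(BJ)/def2-SVP: the same order at ωB97M-V/def2-TZVP in 40, the other order in none, too close to call in 4; this pair is among those counted.

If a further pair of this class is in question, the gap at B3LYP-D3(BJ)/def2-SVP carries over to ωB97M-V/def2-TZVP as it is, within 0.6 kcal/mol in eight cases of ten; a barrier by itself moves by 3.9 kcal/mol in the median, at least twice as far as a gap (0.3 kcal/mol); what is counted is what the change of level does to a pair's gap, not the error of either level.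

With 0.0 kcal/mol, the move of this pair's gap lies within the allowance of 0.6 kcal/mol; the pair's order holds: the vinyl member has the lower barrier at B3LYP-D3(BJ)/def2-SVP and at ωB97M-V/def2-TZVP.

How often such an estimate holds was counted on some computed cases of the class; for further cases it may hold less often.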